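What can be read off the drawings alone? In `C=[N:9][N:6](C)C`, N6 carries two methyl groups and is bonded to N9, which is doubly bonded to a methylene group. In `N[CH:8]=[O:1]`, C8 bears an amino group and a hydrogen and is doubly bonded to O1. The product is `C=[N:9][O:1][CH:8](N)[N:6](C)C`. Setting the two sides next to each other, N6-C8 forms, N9-O1 forms, and N6-N9 breaks. C8-O1 drops to a single bond. The reacting atoms O1, C8, N6 and N9 make up a ring of four atoms at the saddle point.

What would one guess with no numbers at hand? The forecaster reasoned that a four-centre exchange between closed-shell partners should be electronically unfavourable. It reasoned that the amino group makes C8 a poor electrophile, and that the conjugation of the lone pair on N6 with the neighbouring double bond would have to be given up. It thought that both the bond lost and the nitrogen-oxygen bond made are weak, so it expected no driving force to help. The forecaster pictured the lone pair of N6 engaging C8 while N6-N9 was still intact, and it expected substitution at N9 to be the hard part. It therefore expected N6-C8 to be close to its product length and N6-N9 to be clearly stretched, and it guessed that N6-C8 would show the greater change in bond order.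

Bond orders (Wiberg, IAO basis) and IAO charges are ours, at B3LYP-D3(BJ)/def2-SVP on the geometries of the RGD1 data set. The saddle point and the energies are that set's own: electronic energies at B3LYP-D3/TZVP in the gas phase, each side as the set optimised it, each molecule on its own. The set assigned the saddle point to this reaction with a trained classifier, and it reports no path followed from it at a DFT level.

How long are the three bonds in the four-membered ring? The optimised saddle point has lengths of 1.51 Å for N6-C8 and 2.11 Å for N9-O1 and 2.04 Å for N6-N9 at the transition state. For the new bond to carbon, the forecast of 1.60 Å for N6-C8 was 0.09 Å too long, which counts as a hit. The forecast of 1.95 Å for N6-N9 was 0.09 Å too short, which counts as a hit.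

Lengths of unlike bonds are hard to set against each other, so what do the bond orders say? On each bond's share: N6-C8 has made 83% of its change in bond order, N6-N9 has made 59% of its change in bond order, and N9-O1 has made 38% of its change in bond order. Between the two new bonds, N6-C8 is further along than N9-O1 at the transition state. As to N6-C8 against N6-N9, the blind forecast that N6-C8 would be further along than N6-N9 at the transition state has the numbers leaning in its favour: they put N6-C8 ahead, though not by enough on every measure for a firm call. Where does this place the saddle point between the two sides? The transition state is central.

How high is the climb? The calculation finds a 69.7 kcal/mol barrier above the separate reactants. On this height, the blind forecast of 75.0 kcal/mol for the barrier was 5.3 kcal/mol too high. And how do the two sides compare? The product stands at a reaction energy of 20.3 kcal/mol. The way back has a reverse barrier of 49.4 kcal/mol above the product.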